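In `CC(C)(C)[C:4](=[CH2:1])[CH+:7]/[CH:2]=[CH:6]/C(F)(F)F>>CC(C)(C)[C+:4]1[CH2:1][C@@H:6](C(F)(F)F)[CH:2]=[CH:7]1` a tert-butyl group sits on C4 and a trifluoromethyl group sits on C6, and these are the only two substituents on the carbon chain other than hydrogen. The step drawn here, read from left to right, is a 4 pi electrocyclic ring closure of a pentadienyl cation.

The reactant is an open chain of five carbons, joined in the sequence C1, C4, C7, C2, C6. C1 is a methylene end, doubly bonded to C4. C4 carries the tert-butyl group and is singly bonded to C7. C7 bears one hydrogen and, as drawn, the formal positive charge. C2 bears one hydrogen and is doubly bonded to C6, and this double bond is drawn trans. C6, the other end of the chain, bears one hydrogen and the trifluoromethyl group.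

The two chain ends are the atoms that meet: C1-C6 forms, joining the methylene end to the carbon with the trifluoromethyl group. In the same step C1-C4 drops to a single bond, C2-C6 drops to a single bond, and C7-C2 rises to a double bond. As drawn, no bond breaks. What is new in the product is a five-membered ring, with C7-C2 as its one double bond. The formal positive charge now stands on C4, which keeps the tert-butyl group, and C6 is now a stereocentre, bearing one hydrogen, the trifluoromethyl group and two ring carbons.

Counted from the reactant at its lowest located minimum: electronic energies, gas phase, geometries from B3LYP-D3(BJ)/def2-SVP throughout. -1.4 kcal/mol: by so much this step's barrier moves from M06-2X/def2-TZVP, 5.8 kcal/mol, to ωB97M-V/def2-TZVP, 4.4 kcal/mol. Among the 188 steps of its class computed alike the median move is -1.2 kcal/mol; between -1.7 kcal/mol and -0.8 kcal/mol lie eight of ten: this step lies inside that span. Add the class's median to a barrier at M06-2X/def2-TZVP: in eight of ten or more of these steps the sum lay within 0.5 kcal/mol of the barrier at ωB97M-V/def2-TZVP; on a next step of the class allow for as much. For this step too the sum came within the allowance: 4.6 kcal/mol, 0.2 kcal/mol from its barrier at ωB97M-V/def2-TZVP; without the median added the miss is 1.4 kcal/mol; this step is one of the 188 steps counted.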